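Take the bonds that have to be made and broken, and read them off the labelled atoms of this reaction: `F[C:8]([CH:3]=[C:6]=[O:1])=[O:4].C[C:10]#[C:5]C>>C[c:10]1[o:4][c:8](F)[cH:3][c:6](=[O:1])[c:5]1C`.

The step drawn here, read from left to right, is a [4+2] cycloaddition of an alpha-oxoketene with an alkyne to a 4H-pyran-4-one.

What do you have to make? Two new bonds: O4-C10 forms, and C6-C5 forms. And what do you have to break? Compare the two sides and you find that no bond vanishes altogether. Every other change sits inside a bond present on both sides.

Now look at the molecules in turn, starting with the ketene, `[O:1]=[C:6]=[CH:3][C:8](=[O:4])F`. C3 bears one hydrogen and stands between two carbons, C6 and C8. C6 carries O1 and is doubly bound to C3. C8 is the carbon of an acyl fluoride: it bears the fluorine and, as a carbonyl oxygen, O4, and a single bond joins it to C3. Which atoms of this molecule receive the new bonds? O4 and C6, the two ends of the chain O4, C8, C3, C6.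

And the alkyne, `C[C:10]#[C:5]C`? Its two reacting carbons, C10 and C5, are joined by the triple bond, and each carries one methyl group. The two ends are alike as drawn, and the labels tell them apart: C10 is the end that meets O4, and C5 is the end that meets C6.

What happens to the bonds in between? O4-C8 drops to a single bond. C8-C3 rises to a double bond. C3-C6 drops to a single bond. C10-C5 drops from a triple to a double bond.

What do you end up with? The product, `C[c:10]1[o:4][c:8](F)[cH:3][c:6](=[O:1])[c:5]1C`, has one ring of six members, an oxygen and five carbons. Walk round it: O4, C8, C3, C6, C5, C10, and back to O4.

Finally, what sits on or next to the reacting atoms? The fluorine stands on C8, the neighbour of O4. The hydrogen stands on C3, the neighbour of C6. O1 stands on C6 itself, where it remains as a carbonyl oxygen in the product. C10 and C5 each keep their methyl group.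

Energies are electronic, at B3LYP-D3(BJ)/def2-SVP in the gas phase, counted from the complex of the two partners; how far a bond has come means the share made of its change in Wiberg bond order between the path's two ends. The barrier comes to 18.0 kcal/mol, the reaction energy to -42.8 kcal/mol. The saddle point in numbers: O4-C10 2.44 Å (bond order 0.09) and C6-C5 1.78 Å (bond order 0.57). The 244 steps of its class, computed alike, have a median of 24% for how far the two forming bonds have come at the saddle point, and eight of ten lie between 15% and 27%; here it is 32% on the mean: this step lies over the upper end of that span. Halved at the median of their reaction energies, -58.4 kcal/mol, these steps show a median of 23% at the saddle points of the more downhill half and of 25% in the other half: in this class the bonds have come less far at the saddle points of the more downhill steps; this step is of the less downhill half. Three classes computed alike, in the order of their median reaction energies, each with that median and with the median of how far the bonds have come at its saddle points: this step's class, 244 steps: -58.4 kcal/mol, 24%; a Claisen-type [3,3]-sigmatropic rearrangement of an allyl vinyl or allyl aryl ether, sulfide or amine, 2,132 steps: -16.3 kcal/mol, 44%; a [2+2] cycloreversion of a beta-lactam to an alkene and an isocyanate, 36 steps: +13.8 kcal/mol, 66%. Over the steps of this step's class the bond in O4-C10's place is the further along at the saddle point in 0 of every 100, the one in C6-C5's place in 67; in 33 the two are level or no call can be made; in this step C6-C5 is the further along. Within 9 points of the median of this step's class: there lie eight of ten or more of its steps, and so much a next step of the class has to allow for; less far the more downhill that next step is.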